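`CN1[CH2:5][CH:2]=[C:8](C(F)(F)F)[CH2:6]1`

How high is the barrier for this ring to lose a molecule of hydrogen, and does the number depend on the level of theory?

Let us start with the bonds, and take them slowly. H5-H6 forms, and H5-C5 and C6-H6 break. Now look at the starting material, `CN1[CH2:5][CH:2]=[C:8](C(F)(F)F)[CH2:6]1`. Its five-membered ring carries a methyl group on nitrogen and a trifluoromethyl group on C8, and C5 and C6 are the two ring carbons joined to nitrogen. Once H5 and H6 have gone, the ring has changed its bonding: C2-C8 drops to a single bond, C5-C2 rises to a double bond, and C8-C6 rises to a double bond. The products are `Cn1ccc(C(F)(F)F)c1` and `[H][H]`.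

The saddle point and the minima on both sides were optimised at B3LYP-D3(BJ)/def2-SVP. Every other level here is a single point on those geometries. That leaves two questions open. What does each level do to the barrier? And how high is the barrier at each one?

First, the convention for the energies: barriers are counted from the reactant at its lowest located minimum; unless something else is named they are given in electronic energy, in the gas phase, at B3LYP-D3(BJ)/def2-SVP.

Take the other levels one at a time. Set against B3LYP-D3(BJ)/def2-SVP, B3LYP/6-31G(d)//B3LYP-D3(BJ)/def2-SVP raises the barrier, counted from the reactant at its lowest located minimum, by 4.5 kcal/mol, both in electronic energy in the gas phase. Moving on to the next name, set against B3LYP-D3(BJ)/def2-SVP, M06-2X/def2-TZVP//B3LYP-D3(BJ)/def2-SVP raises the barrier, counted from the reactant at its lowest located minimum, by 3.2 kcal/mol, both in electronic energy in the gas phase. Two levels then share a functional and differ in basis set. Set against B3LYP-D3(BJ)/def2-SVP, PBE0-D3(BJ)/def2-SVP//B3LYP-D3(BJ)/def2-SVP moves the barrier, counted from the reactant at its lowest located minimum, by 0.9 kcal/mol, which counts as about the same, both in electronic energy in the gas phase. Set against B3LYP-D3(BJ)/def2-SVP, PBE0-D3(BJ)/def2-TZVP//B3LYP-D3(BJ)/def2-SVP moves the barrier, counted from the reactant at its lowest located minimum, by 0.7 kcal/mol, which counts as about the same, both in electronic energy in the gas phase. One level remains, and for it, set against B3LYP-D3(BJ)/def2-SVP, ωB97X-D/def2-TZVP//B3LYP-D3(BJ)/def2-SVP raises the barrier, counted from the reactant at its lowest located minimum, by 3.7 kcal/mol, both in electronic energy in the gas phase.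

Now for the barriers themselves, in the same order: with the saddle point and the minima on both sides kept as optimised at B3LYP-D3(BJ)/def2-SVP, the barrier in electronic energy above the reactant at its lowest located minimum in the gas phase comes to 45.8 kcal/mol at B3LYP-D3(BJ)/def2-SVP, 50.4 kcal/mol at B3LYP/6-31G(d), 49.0 kcal/mol at M06-2X/def2-TZVP, 44.9 kcal/mol at PBE0-D3(BJ)/def2-SVP, 45.2 kcal/mol at PBE0-D3(BJ)/def2-TZVP and 49.5 kcal/mol at ωB97X-D/def2-TZVP.

What about the two ends of the step, with the saddle point left aside? The calculation assigns the step a reaction energy of 3.1 kcal/mol in electronic energy between the separate, relaxed molecules of the two sides at B3LYP-D3(BJ)/def2-SVP in the gas phase. Next come a reaction energy of 3.5 kcal/mol in electronic energy between the separate, relaxed molecules of the two sides at B3LYP/6-31G(d)//B3LYP-D3(BJ)/def2-SVP in the gas phase and a reaction energy of 2.5 kcal/mol in electronic energy between the separate, relaxed molecules of the two sides at M06-2X/def2-TZVP//B3LYP-D3(BJ)/def2-SVP in the gas phase. For the pair with the shared functional, the values are a reaction energy of 6.1 kcal/mol in electronic energy between the separate, relaxed molecules of the two sides at PBE0-D3(BJ)/def2-SVP//B3LYP-D3(BJ)/def2-SVP in the gas phase and a reaction energy of 5.3 kcal/mol in electronic energy between the separate, relaxed molecules of the two sides at PBE0-D3(BJ)/def2-TZVP//B3LYP-D3(BJ)/def2-SVP in the gas phase. The series closes with a reaction energy of 4.8 kcal/mol in electronic energy between the separate, relaxed molecules of the two sides at ωB97X-D/def2-TZVP//B3LYP-D3(BJ)/def2-SVP in the gas phase.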